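Look at the two molecules as drawn before you think about any energy. The diene `[CH2:9]=[CH:2][C:6](=[CH2:8])C(C)(C)C` carries a tert-butyl group on C6, an inner carbon of the four-carbon chain; C2 bears only hydrogen, and C9 and C8 are the two methylene ends. The partner `[CH2:5]=[CH:3][N+](=O)[O-]` has its nitro group on C3, while C5 is a plain methylene end. What has to happen to reach `CC(C)(C)[C:6]1=[CH:2][CH2:9][C@H:3]([N+](=O)[O-])[CH2:5][CH2:8]1`? Two bonds form: C9-C3 is a new bond and C8-C5 is a new bond. Inside the diene, C9-C2 drops to a single bond and C6-C8 drops to a single bond, while C2-C6 rises to a double bond. In the nitroalkene, C3-C5 drops to a single bond. The product is a six-membered ring, with the nitro group on a ring carbon opposite the one that holds the tert-butyl group. At the transition state the reacting atoms form a ring of six atoms, and the approach is endo.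

Now you ask: how high is the barrier? Before you can take in any number you need its convention, and here it is: what follows is electronic energy at ωB97M-V/def2-TZVP on geometries from B3LYP-D3(BJ)/def2-SVP in the gas phase wherever nothing else is named, with each barrier counted from the separated molecules. For this saddle point the calculation yields a barrier of 12.3 kcal/mol in electronic energy above the separated molecules at ωB97M-V/def2-TZVP//B3LYP-D3(BJ)/def2-SVP in the gas phase.

Is that the only number this saddle point can carry? Keep every geometry fixed and ask the other levels. Side by side, with the saddle point and the minima on both sides kept as optimised at B3LYP-D3(BJ)/def2-SVP, the barrier in electronic energy above the separated molecules in the gas phase comes to 3.8 kcal/mol at B3LYP-D3(BJ)/def2-SVP, 8.1 kcal/mol at B3LYP-D3(BJ)/def2-TZVP, 10.8 kcal/mol at M06-2X/def2-TZVP, 8.9 kcal/mol at ωB97X-D/def2-SVP and 12.3 kcal/mol at ωB97M-V/def2-TZVP.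

How does each one stand against the level that made the geometries? Take the basis set alone to begin with: in electronic energy in the gas phase, the change from B3LYP-D3(BJ)/def2-SVP to B3LYP-D3(BJ)/def2-TZVP//B3LYP-D3(BJ)/def2-SVP raises the barrier, counted from the separated molecules, by 4.4 kcal/mol. Next, a different functional with the small basis: in electronic energy in the gas phase, the change from B3LYP-D3(BJ)/def2-SVP to ωB97X-D/def2-SVP//B3LYP-D3(BJ)/def2-SVP raises the barrier, counted from the separated molecules, by 5.1 kcal/mol. And for the remaining functional, in electronic energy in the gas phase, the change from B3LYP-D3(BJ)/def2-SVP to M06-2X/def2-TZVP//B3LYP-D3(BJ)/def2-SVP raises the barrier, counted from the separated molecules, by 7.0 kcal/mol.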